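Student: What happens when this nitrone with an allyl group meets crotonaldehyde, and how high is the barrier?

Tutor: Let us write the reaction out and read it from the drawing: `C=CC[N+:8](=[CH2:3])[O-:5].C/[CH:1]=[CH:9]/C=O>>C=CC[N:8]1[CH2:3][C@@H:1](C)[C@H:9](C=O)[O:5]1`. Begin with what sits on each reacting atom. Nitrogen N8 carries the allyl group, a double bond to the methylene carbon C3 and a single bond to oxygen O5. N8 bears the formal plus charge and O5 the formal minus charge. C3 has nothing on it besides its two hydrogens. The allyl group has a double bond of its own, one methylene away from N8, and that double bond stands in the product as drawn.

Now the aldehyde. C1 and C9 are the two carbons of its trans double bond. C1 bears the methyl group and C9 bears the formyl group, whose carbon-oxygen double bond is drawn the same on both sides of the arrow.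

So C3, N8 and O5 make a three-atom unit with C3 and O5 at its ends, and C1 and C9 make a two-atom unit. The product tells us which end meets which: C3 is joined to C1, the carbon with the methyl group, and O5 is joined to C9, the carbon with the formyl group. The drawn product therefore contains a ring of five atoms, running N8, C3, C1, C9, O5 and back to N8. The methyl and formyl groups stand outside that ring, and the allyl group stays on N8. The formal charges are gone: N8 has three single bonds and O5 has two.

At the saddle point of this step the reacting atoms form a ring of five atoms, and the transition state is endo, with the formyl group s-cis to the C1-C9 double bond.

What does it take to reach that saddle point?

Each number in a solvent rests on single points at the gas-phase geometries, in electronic energy at B3LYP-D3(BJ)/def2-SVP, and is set against the gas phase; the barrier is counted from the complex of the two partners; up to 0.5 kcal/mol counts as about the same.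

The calculation finds a barrier of 11.5 kcal/mol in the gas phase for this addition.

In the conductor-like model acetonitrile raises the barrier by 0.1 kcal/mol and toluene leaves it unchanged to the tenth of a kcal/mol: both count as about the same as in the gas phase.

In SMD acetonitrile lowers the barrier by 0.6 kcal/mol and toluene lowers it by 0.4 kcal/mol: the second counts as about the same as in the gas phase.

Between the conductor-like model and SMD the barrier differs most for acetonitrile: by 0.7 kcal/mol, SMD's being the lower.

By charge is meant the IAO charge.

The labelled atoms are the methylene carbon C3, the nitrogen N8 and the oxygen O5 of the nitrone and the alkene carbons C1 and C9 of the aldehyde; at them C3-C1 and O5-C9 form, while C3-N8 and C1-C9 drop to single bonds.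

At the transition state the labelled atoms bear 0.26 e less charge, signs aside, than at the reactant end of the path.

In every 100 steps computed alike whose labelled atoms bear over 0.10 e less charge, signs aside, at the transition state, acetonitrile in the conductor-like model lowers the barrier in 31, raises it in 33 and leaves it about the same in 36: this step belongs to the 36 with about the same barrier; in SMD acetonitrile lowers this step's barrier.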